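Which groups sit on the reacting atoms of `CC(=O)c1ccc([C:9]2=[CH:4][C@@H:1]3O[C@H:3]2[CH:8]=[CH:5]3)cc1>>CC(=O)c1ccc([C:9]#[CH:4])cc1.o1[cH:1][cH:5][cH:8][cH:3]1`? C9 carries a benzene ring, and that ring holds an acetyl group at the para position. C4, the partner of C9 in a ring double bond, carries one hydrogen and nothing else. C1 and C3 each carry one hydrogen and the oxygen atom that joins them. C5 and C8 each carry one hydrogen. The one substituent on the bicycle therefore stands on C9, next to C3 and two bonds away from C1.

As drawn, from left to right, this step is a retro-Diels-Alder loss of an alkyne from a 7-oxanorbornadiene to a furan.

How is the reactant built, atom by atom? Six carbons, C1, C4, C9, C3, C8 and C5, form a six-membered ring in that order, and the oxygen atom spans it from C1 to C3. This closes two five-membered rings that share the oxygen atom, one running through C4 and C9, the other through C5 and C8. The carbon ring holds two double bonds, C9-C4 and C5-C8, which face each other across it.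

Where do the atoms go? The furan `o1[cH:1][cH:5][cH:8][cH:3]1` takes the oxygen atom with C1, C5, C8 and C3. In it, C1 and C3 are the two carbons bonded to oxygen, and C5 and C8 stand between them. The alkyne `CC(=O)c1ccc([C:9]#[CH:4])cc1` takes C4 and C9 with the benzene ring and its acetyl group. C4 keeps its hydrogen and becomes the terminal carbon of the alkyne.

Which bonds break? Two do, C1-C4 and C3-C9. They are the two links between the atoms of the furan and the atoms of the alkyne, so one molecule becomes two.

Does a bond form between atoms that were apart? None does. C9-C4, C1-C5, C8-C3 and C5-C8 are bonded in the reactant and stay bonded, and what changes there is the order. C9-C4 rises to a triple bond. C1-C5 gains double-bond character, and so does C8-C3. C5-C8 drops to a single bond.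

What stays as it is? The benzene ring stays on C9 throughout, and the acetyl group stays on that ring.

How far a bond has come means the share that it has made of its change in Wiberg bond order between the path's two ends; energies are electronic, at B3LYP-D3(BJ)/def2-SVP, in the gas phase, counted from the minimum at the reactant end of the path.

34.4 kcal/mol up to the saddle point, +5.2 kcal/mol from end to end of the path.

The saddle point in numbers: C1-C4 1.89 Å (bond order 0.55) and C3-C9 2.46 Å (bond order 0.25).

The 90 steps of its class, computed alike, have a median of 60% for how far the two breaking bonds have come at the saddle point, and eight of ten lie between 59% and 62%; here it is 59% on the mean: this step lies at the lower edge of that span.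

Halved at the median of their reaction energies, +11.2 kcal/mol, these steps show a median of 60% at the saddle points of the less uphill half and of 61% in the other half: in this class the two halves do not part clearly; this step is of the less uphill half.

Three classes, computed alike and ordered by their median reaction energies, each with that median and, behind it, the median of how far the bonds have come at its saddle points: a 1,3-dipolar cycloaddition of a nitrile imine to an alkyne, 149 steps: -107.9 kcal/mol, 15%; a [3,3]-sigmatropic rearrangement of an allylic cyanate or thiocyanate to an isocyanate or isothiocyanate, 162 steps: -29.8 kcal/mol, 38%; this step's class, 90 steps: +11.2 kcal/mol, 60%. On the same geometries the more reliable ωB97M-V/def2-TZVP gives this step a barrier of 42.0 kcal/mol.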